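Bonds to make and break, by label, from `[CH:1]#[N+:7][CH2-:4].C[C:8]([N+](=O)[O-])=[CH2:3]>>C[C@:8]1([N+](=O)[O-])[CH:1]=[N:7][CH2:4][CH2:3]1`. As drawn, from left to right, this step is a 1,3-dipolar cycloaddition of a nitrile ylide to an alkene. Two bonds are new on the product side, C1-C8 and C4-C3, and none is lost outright. C8-C3 drops to a single bond, and the triple bond at N7 is drawn as a double bond in the product. Left side, first molecule: the ylide, a three-atom chain with C1 as a terminal carbon carrying one hydrogen, N7 formally positive in the middle, and C4 a formally negative methylene end. Second molecule: a nitroalkene, with C3 as its methylene end and C8 carrying the nitro group and a methyl group. Right side: one molecule, a cyclic imine. Its ring is five-membered and holds one nitrogen. C8 is a stereocentre in the product, drawn as a single configuration. N7 and C4 carry no formal charge on the product side. Throughout this class two molecules become one; geometries, harmonic frequencies and energies are all computed at B3LYP-D3(BJ)/def2-SVP in the gas phase; both reaction energies are taken between the separate, relaxed molecules of the two sides, the reactant side's energy being taken off the product side's. The electronic reaction energy of this step, -69.9 kcal/mol, becomes -63.6 kcal/mol with zero-point energy: the correction amounts to +6.3 kcal/mol. Every vibration keeps some energy even at absolute zero, its zero-point energy; one molecule made from two has more vibrations than the two had together. Leaving the class aside and counting all 22,029 computed steps in which two molecules become one, none larger than 28 non-hydrogen atoms, the median of the corrections is +4.5 kcal/mol and four in five fall between +3.4 kcal/mol and +5.6 kcal/mol; where no class is known, add 4.5 kcal/mol to the electronic reaction energy and keep a margin of 1.1 kcal/mol. That margin comes from the classes counted, most of them cycloadditions, and holds less often outside them. Counting this class alone, 262 steps give a median correction of +6.1 kcal/mol, four in five between +5.6 kcal/mol and +6.6 kcal/mol; the step told here stands inside that range. On a further step of the class the estimate of the reaction energy with zero-point energy is its electronic reaction energy plus 6.1 kcal/mol, give or take 0.5 kcal/mol, as far as that range reaches from the median; the margins told here describe the correction's spread, not the reaction energy's accuracy. The coarser rule, worked on this step, gives -65.4 kcal/mol where the calculation has -63.6 kcal/mol: 1.8 kcal/mol apart, outside the coarser rule's margin of 1.1 kcal/mol. By the class's median, -69.9 kcal/mol plus 6.1 kcal/mol, the estimate for this step is -63.8 kcal/mol: a gap of 0.2 kcal/mol to the computed -63.6 kcal/mol, inside the class's margin of 0.5 kcal/mol; of the two the class's rule lands nearer.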